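Question: what does exchanging the fluoro group for a difluoromethyl group on the aldehyde do to the barrier of its cycloaddition with a chlorinated five-membered ring, and what does each transition state look like?

Answer: the reaction as drawn for the difluoromethyl member is `Cl[C:6]1=[CH:1]C[CH:7]=[CH:9]1.FC(F)C[CH:2]=[O:4]>>FC(F)C[C@H:2]1[C@H:1]2C[C@H:7]([CH:9]=[C:6]2Cl)[O:4]1`, and the fluoro member has the aldehyde `[O:4]=[CH:2]CF` in place of `[O:4]=[CH:2]CC(F)F`. In the ring partner `Cl[C:6]1=[CH:1]C[CH:7]=[CH:9]1`, common to both members, chlorine sits on C6, next to C1. C1 and C7 are the ring carbons that gain bonds: C1-C2 and C7-O4 form, C2-O4, C1-C6 and C7-C9 drop to single bonds, and C6-C9 rises to a double bond. Both members go through an exo transition state whose reacting atoms form a ring of six atoms. The varied group stands on no reacting atom. C2 carries a methylene carbon, and that carbon bears the fluoro group in one member and the difluoromethyl group in the other, so the change sits on the atom next to C2.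

The forecaster reasoned that fluorine would pull down the empty orbital of the carbonyl group through its inductive pull. It reasoned that added fluorines on the chain would build positive character on C2 and make C2 more willing to accept bonding from C1. The forecaster mistakenly expected the difluoromethyl tail to make the aldehyde the better electron acceptor, when in fact a fluoro group on the carbon next to C2 has a stronger inductive pull than a difluoromethyl group there. It reasoned that the effect would be weakened by acting through saturated bonds. The forecaster expected the difluoromethyl member to have the lower barrier and guessed a size for the gap.

The setting, unless another is named: electronic energy, ωB97M-V/def2-TZVP//B3LYP-D3(BJ)/def2-SVP, the gas phase, with a barrier measured from the separated molecules. On the order of the two members, the blind forecast that the difluoromethyl member would have the lower barrier does not hold: the barrier in electronic energy above the separated molecules at ωB97M-V/def2-TZVP//B3LYP-D3(BJ)/def2-SVP in the gas phase for the difluoromethyl member, 18.4 kcal/mol, is higher than that for the fluoro member, 17.0 kcal/mol. The blind forecast of 1.2 kcal/mol for the gap by which the difluoromethyl member would lie below the other, both barriers taken in electronic energy above the separated molecules at ωB97M-V/def2-TZVP//B3LYP-D3(BJ)/def2-SVP in the gas phase, came out 2.6 kcal/mol too large. Read from the fluoro member to the difluoromethyl member, the barrier in electronic energy above the separated molecules at ωB97M-V/def2-TZVP//B3LYP-D3(BJ)/def2-SVP in the gas phase of the difluoromethyl member lies 1.4 kcal/mol above that of the fluoro member.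

Now each transition state, bond by bond. Bond orders are Wiberg bond orders in the IAO basis, at B3LYP-D3(BJ)/def2-SVP. C1-C2 ends on the carbon that carries the tail, and C7-O4 ends on the oxygen of the same carbonyl group. C1-C2 is further along than C7-O4 at the transition state of the difluoromethyl member, and C1-C2 is further along than C7-O4 at the transition state of the fluoro member. Side by side, the two members are about the same in the C1-C2 distance, the C7-O4 distance, the mean share of their change in bond order that the two forming bonds have made and the synchronicity, all at the transition state. Along the path, the transition state is central in both members. At the product end of the step, the reaction energy in electronic energy between the separate, relaxed molecules of the two sides at ωB97M-V/def2-TZVP//B3LYP-D3(BJ)/def2-SVP in the gas phase for the fluoro member, -14.9 kcal/mol, and that for the difluoromethyl member, -14.5 kcal/mol, are about the same. For the barriers at the level used for the geometries, the barrier in electronic energy above the separated molecules at B3LYP-D3(BJ)/def2-SVP in the gas phase for the difluoromethyl member, 14.6 kcal/mol, is higher than that for the fluoro member, 12.2 kcal/mol.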